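`C[C:6](C)(C)[N@@H+:2](C)[O-:7]`

C6-O7, to be made, and C6-N2, to be broken, are the bonds at issue in `C[C:6](C)(C)[N@@H+:2](C)[O-:7]>>C[C:6](C)(C)[O:7][NH:2]C`. The class of this step gathers steps that start from one molecule, drawn from a public data set and recomputed alike, in each of which, as here, a carbon-oxygen bond forms and a carbon-nitrogen bond breaks. In the steps of one class the same bonds change and the same ones share an atom; the members have at most 10 non-hydrogen atoms.

The reactant, `C[N@@H+:2]([O-:7])[C:6](C)(C)C`, is an amine oxide in which N2 carries a formal positive charge and O7, bonded to it, a formal negative charge; its net charge is zero. N2 has four substituents: one hydrogen, one methyl group, O7 and C6, and the drawing fixes the configuration at this centre. C6 is a quaternary carbon that bears three methyl groups besides N2, which makes it the central carbon of a tert-butyl group. O7 is terminal, with N2 as its one neighbour. Neither side of the reaction contains a ring. C6 is the atom shared by the two changing bonds, so the tert-butyl group passes from nitrogen to oxygen in this one step. The product, `C[NH:2][O:7][C:6](C)(C)C`, holds the new bond C6-O7: O7 is now a neutral oxygen that links C6 to N2, and C6 bears O7 in place of N2 beside its three methyl groups. N2 is a neutral nitrogen that bears a hydrogen, a methyl group and O7, and the drawing gives it no fixed configuration.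

On geometries from B3LYP-D3(BJ)/def2-SVP throughout: electronic energies in the gas phase, with barriers from the minimum at the reactant end of the path. At B3LYP/def2-SVP this step's barrier is 58.2 kcal/mol, at B3LYP-D3(BJ)/def2-SVP 59.4 kcal/mol: a move by +1.2 kcal/mol. Of its class 145 steps are computed alike: for them that move has a median of +0.8 kcal/mol, and eight of ten lie between +0.2 kcal/mol and +1.2 kcal/mol: this step lies at the upper edge of that span. For a next step of this class computed alike: add the class's median to the barrier at B3LYP/def2-SVP and allow for 0.6 kcal/mol: in eight of ten or more of these steps the sum lay that near the barrier at B3LYP-D3(BJ)/def2-SVP. If nothing is added, this step's barrier at B3LYP/def2-SVP is 1.2 kcal/mol off the one at B3LYP-D3(BJ)/def2-SVP; the sum with the median, 59.0 kcal/mol, is 0.4 kcal/mol off, within the allowance. This step is one of the 145 steps counted.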